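The forecaster thought first of the one saturated carbon in the ring. The step as drawn is `COC(=O)O[C:3]1=[CH:1][CH:4]=[CH:2][S:9][C:5]1(C)C>>COC(=O)O[C:3](/[CH:1]=[CH:4]\[CH:2]=[S:9])=[C:5](C)C`. As drawn, from left to right, this step is a six-electron ring opening of a 2H-thiopyran, in which the bond from sulfur to the saturated ring carbon breaks, to an open-chain thiocarbonyl compound with a cis middle double bond.

Read from the drawing, the reactant has a six-membered ring made of S9, C2, C4, C1, C3 and C5. C3 bears the oxygen of the methyl carbonate group, C5 bears two methyl groups, and C1, C4 and C2 each bear one hydrogen. The ring holds the double bonds C3-C1 and C4-C2, and sulfur is joined by single bonds to C2 and C5. Both species are drawn without formal charges. On the product side S9-C5 is lost and the ring is open. S9-C2, C5-C3 and C1-C4 each rise to a double bond, while C3-C1 and C4-C2 each drop to a single bond. The sulfur thus begins as a ring member with two single bonds and ends as a terminal atom with one double bond to C2. The open chain runs from sulfur through C2, C4, C1 and C3 to C5. The carbonate group stays on C3 and the two methyl groups stay on C5.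

The forecaster reasoned that a tertiary carbon bonded to sulfur would carry a weak bond. The forecaster expected the new tetrasubstituted alkene between C3 and C5 to help the product side, and it expected conjugation with the carbonate oxygen on C3 to add to that help. The forecaster judged the new thiocarbonyl pi bond to be weak and poorly stabilised beside the lost sigma bond. The forecaster concluded that the opening would be uphill. The forecaster argued that relief at the gem-dimethyl carbon would lower the barrier, and that the uphill balance would raise it. The forecaster reasoned from these two effects to a single figure for the barrier. Because the product would lie uphill, the transition state should resemble it more than the reactant. The forecaster expected a late transition state, with S9-C5 stretched beyond a normal single bond.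

The calculation comes next, beginning with the form of the path. The path has a single stage. Its transition state has a single imaginary frequency of 219i cm-1.

The energies can now be taken up. The level is ωB97M-V/def2-TZVP//B3LYP-D3(BJ)/def2-SVP in the gas phase, the energies are given in electronic energy and a barrier is counted from the minimum at the reactant end of the path, unless something else is named. What does the opening cost from one end to the other? The calculation gives a reaction energy of 24.1 kcal/mol at ωB97M-V/def2-TZVP//B3LYP-D3(BJ)/def2-SVP in the gas phase, in electronic energy, between the minima at the two ends of the path. How high is the climb on the way there? The climb comes out as a 32.0 kcal/mol barrier at ωB97M-V/def2-TZVP//B3LYP-D3(BJ)/def2-SVP in the gas phase, in electronic energy, above the minimum at the reactant end of the path. The blind forecast of 27.0 kcal/mol for the barrier in electronic energy above the minimum at the reactant end of the path at ωB97M-V/def2-TZVP//B3LYP-D3(BJ)/def2-SVP in the gas phase came out 5.0 kcal/mol too low.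

How far has the breaking bond stretched at the saddle point? The optimised structures show S9-C5 measuring 1.86 Å at the reactant end of the path and S9-C5 measuring 2.64 Å at the transition state. For this distance, the forecast of 2.45 Å for S9-C5 came out 0.19 Å too short.

The electronic description of the same structures comes next: the charges are IAO charges and the bond orders are of Wiberg's kind, in the IAO basis, at B3LYP-D3(BJ)/def2-SVP. The charges on the two ends of the breaking bond start from S9 with a charge of 0.17 e at the reactant end of the path and C5 with a charge of -0.02 e. The transition state then has S9 with a charge of -0.05 e at the transition state and C5 with a charge of 0.10 e.

S9-C5 has covered 73% of the way to its product bond order, with an S9-C5 bond order of 0.29. The same structure shows an S9-C2 bond order of 1.56, a C5-C3 bond order of 1.41 and a C1-C4 bond order of 1.44. On the opposite side of the ledger stand a C3-C1 bond order of 1.33 and a C4-C2 bond order of 1.37. As to where the saddle point lies along the path, the blind forecast that the transition state would be late holds: the transition state is late.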